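Where on its path does the saddle point of the step `C[c:5]1[cH:9][cH:7]c(=O)o[cH:6]1.C[C:2]#[C:4]C>>C[C:5]1=[CH:9][C@H:7]2C(=O)O[C@@H:6]1[C:4](C)=[C:2]2C` lie, and where does that place it among the steps of its class?

The bonds to be made are C7-C2 and C6-C4, and none has to be broken outright. Each joins a carbon of the ring of the first molecule to one end of the triple bond of the second. The step drawn here, read from left to right, is a Diels-Alder reaction of a 2-pyrone with an alkyne.

The first molecule, `Cc1ccc(=O)oc1`, is a six-membered ring of five carbons and one oxygen, with a carbonyl group on the ring carbon next to that oxygen and one methyl group on the ring. The second, `C[C:2]#[C:4]C`, is an alkyne of four carbons: the triple bond C2-C4 carries one methyl group at each end, and its two ends are alike as drawn.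

C7 and C6 are the ring atoms that take up the new bonds. C7 bears a hydrogen and is bonded to the carbonyl carbon. C6 bears a hydrogen and is bonded to the ring oxygen. The carbonyl carbon and the ring oxygen link C7 and C6 on one side of the ring, and C9 and C5 link them on the other. C9 bears a hydrogen. C5 bears the methyl group of the ring and is bonded to C6, which places that methyl group next to a reacting atom. The ring atom next to C7 on this side, C9, carries hydrogen alone.

Written with localised bonds, the pyrone ring has the double bonds C7-C9 and C5-C6, with the single bond C9-C5 between them. In the product, C7-C9 drops to a single bond, C5-C6 drops to a single bond, and C9-C5 rises to a double bond. C2-C4, a triple bond in the alkyne, is a double bond in the product and still carries its two methyl groups.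

The product, `C[C:5]1=[CH:9][C@H:7]2C(=O)O[C@@H:6]1[C:4](C)=[C:2]2C`, holds a carbon ring through C7, C9, C5, C6, C4 and C2, and the carbonyl carbon and the ring oxygen remain as a lactone bridge from C7 to C6. C7 and C6 each keep their hydrogen and become saturated carbons. The methyl group of the ring stays on C5, now at a double bond.

How far a bond has come means the share that it has made of its change in Wiberg bond order between the path's two ends; energies are electronic, at B3LYP-D3(BJ)/def2-SVP, in the gas phase, counted from the complex of the two partners. The barrier comes to 27.5 kcal/mol, the reaction energy to -29.7 kcal/mol. The saddle point in numbers: C7-C2 2.33 Å (bond order 0.28) and C6-C4 2.14 Å (bond order 0.38). The 375 steps of its class, computed alike, have a median of 33% for how far the two forming bonds have come at the saddle point, and eight of ten lie between 31% and 34%; here it is 34% on the mean: this step lies at the upper edge of that span, within a point of its end. Halved at the median of their reaction energies, -32.2 kcal/mol, these steps show a median of 32% at the saddle points of the more downhill half and of 34% in the other half: in this class the bonds have come less far at the saddle points of the more downhill steps; this step is of the less downhill half. Three classes computed alike, in the order of their median reaction energies, each with that median and with the median of how far the bonds have come at its saddle points: a 1,3-dipolar cycloaddition of a nitrile ylide to an imine, 35 steps: -56.2 kcal/mol, 26%; this step's class, 375 steps: -32.2 kcal/mol, 33%; an azide-tetrazole ring closure, 421 steps: +1.0 kcal/mol, 36%. Within 2 points of the median of this step's class: there lie eight of ten or more of its steps, and so much a next step of the class has to allow for; less far the more downhill that next step is. At the more reliable ωB97M-V/def2-TZVP the median reaction energy for the azide-tetrazole ring closure would be about -5 kcal/mol in place of +1.0 kcal/mol, so over half of the steps counted for it are downhill, not uphill.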